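`CCC[C:7]#[N+:9][S-:2].C/[CH:1]=[CH:3]\C=O`

The bonds C7-C1 and S2-C3 have to be made and none has to break in `CCC[C:7]#[N+:9][S-:2].C/[CH:1]=[CH:3]\C=O>>CCC[C:7]1=[N:9][S:2][C@@H:3](C=O)[C@H:1]1C`: what does this step consist of, and how high is its barrier? The step drawn here, read from left to right, is a 1,3-dipolar cycloaddition of a nitrile sulfide to an alkene. The first partner, `CCC[C:7]#[N+:9][S-:2]`, is the nitrile sulfide. Its reacting unit is the chain of C7, N9 and S2. C7 carries an unbranched propyl chain and is triple-bonded to N9. N9 bears a formal positive charge and is singly bonded to S2, which bears a formal negative charge and has no other substituent. The second partner, `C/[CH:1]=[CH:3]\C=O`, is the alkene, and it carries an aldehyde group. Its double bond joins C1 and C3. C1 carries a methyl group and one hydrogen, and C3 carries the aldehyde group and one hydrogen. As drawn, the methyl and aldehyde groups stand cis across C1-C3. C7 and S2 are the two ends of the three-atom unit, and C1 and C3 are the two ends of the double bond, so C7 bonds to C1 and S2 bonds to C3. C1-C3 drops to a single bond. C7-N9, a triple bond as drawn in the nitrile sulfide, is a double bond in the product. The nitrogen-sulfur bond is drawn single on both sides, and the aldehyde group and the propyl chain stay as drawn. The product, `CCC[C:7]1=[N:9][S:2][C@@H:3](C=O)[C@H:1]1C`, holds a new five-membered ring of S2, N9, C7, C1 and C3 and has no formal charges. C1 and C3 are now stereocentres, and C7 keeps the propyl chain as a ring substituent. Both barriers are electronic energies in the gas phase, counted from the complex of the two partners, on geometries from B3LYP-D3(BJ)/def2-SVP. Counted from the separated molecules this step's barrier at B3LYP-D3(BJ)/def2-SVP is 1.9 kcal/mol: the two first bind to a complex 9.9 kcal/mol below them, and it is from that complex that the climb to the saddle point starts; so the barriers here count from it. The depth of the complex is no sharp number here: in a double-zeta basis close partners borrow each other's basis functions, and that lowers both the complex and the transition state by a few kcal/mol against the separated molecules. At B3LYP-D3(BJ)/def2-SVP this step's barrier is 11.8 kcal/mol, at ωB97M-V/def2-TZVP 15.3 kcal/mol: a move by +3.5 kcal/mol. Of its class 667 steps are computed alike: for them that move has a median of +2.8 kcal/mol, and eight of ten lie between +1.7 kcal/mol and +4.0 kcal/mol: this step lies inside that span. What to allow for on a next step of this class computed alike: 1.2 kcal/mol around the barrier at B3LYP-D3(BJ)/def2-SVP with the class's median added, as in eight of ten or more of these steps. For this step the sum is 14.6 kcal/mol and the barrier at ωB97M-V/def2-TZVP 15.3 kcal/mol: 0.7 kcal/mol apart, within the allowance; taken as it is, the barrier at B3LYP-D3(BJ)/def2-SVP misses that at ωB97M-V/def2-TZVP by 3.5 kcal/mol; this step is itself among the 667 steps counted.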